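In `COC(=O)[C:8]#[N+:3][S-:5].FC(F)(F)[C:1]#[CH:2]>>COC(=O)[c:8]1[n:3][s:5][cH:2][c:1]1C(F)(F)F`, the bonds to be made are C8-C1 and S5-C2, and the drawing breaks no bond outright. The step drawn here, read from left to right, is a 1,3-dipolar cycloaddition of a nitrile sulfide to an alkyne.

What are the two molecules? The nitrile sulfide is a chain of three atoms, C8, N3 and S5, with a triple bond between C8 and N3, a formal positive charge on N3 and a formal negative charge on S5. Its carbon end, C8, carries a methyl ester group. The alkyne is a terminal one: C1 and C2 share a triple bond, C1 carries a trifluoromethyl group, and C2 carries a hydrogen.

Which end of the chain meets which alkyne carbon? C8 bonds to C1, the carbon with the trifluoromethyl group, and S5 bonds to C2, the carbon with the hydrogen.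

What becomes of the two triple bonds and the formal charges? C8-N3 and C1-C2 are both drawn as ring bonds in the product, in a five-membered ring of C8, N3, S5, C2 and C1. N3 and S5 are drawn there with no formal charge.

A solvent model enters by single points alone, on the geometries optimised in the gas phase; the barriers told here are electronic energies, all at B3LYP-D3(BJ)/def2-SVP; a barrier is counted from the separated molecules. This step's barrier is 2.5 kcal/mol in the gas phase and 4.2 kcal/mol in a conductor-like polarizable continuum model of acetonitrile; that makes a shift of +1.7 kcal/mol. In the class as counted, 413 steps, eight of ten shifts lie from +1.9 kcal/mol to +3.8 kcal/mol, around a median of +2.5 kcal/mol; this step is one of the counted; it lies below that span. Should a further step of the class come up, its barrier in the gas phase plus 2.5 kcal/mol stands for the one in the conductor-like model of acetonitrile, in most cases within 1.3 kcal/mol, the farthest that the span runs from its median; no error of a continuum model is in that margin, only the spread of the shift; at 1.3 kcal/mol the margin is over half of the median's 2.5 kcal/mol: the rule says which way the barrier shifts rather than how far. Carried out on this step, the rule gives 2.5 kcal/mol plus 2.5 kcal/mol, that is 5.0 kcal/mol; computed in the conductor-like model of acetonitrile, the barrier is 4.2 kcal/mol; the two lie 0.8 kcal/mol apart, inside the margin; the barrier in the gas phase, left as it is, lies 1.7 kcal/mol from the value computed in the conductor-like model of acetonitrile; the margin goes by the span's longer side, so a step past the end that lies nearer the median may still be inside it.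

How often such an estimate holds was counted on some computed cases of the class; for further cases it may hold less often.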